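In `COC(=O)[C:9](C#N)=[N+:7]=[N-:8].C1CC[C:2](=[S:1])C1>>COC(=O)[C@:9]1(C#N)[N:7]=[N:8][C:2]2(CCCC2)[S:1]1` two new bonds have to form, C9-S1 and N8-C2. C9-N7 drops to a single bond, and so does S1-C2. C9 carries the ester group and the cyano group, C2 is a member of a carbon ring of five atoms, and the drawn product holds a new ring of five atoms: C9, N7, N8, C2 and S1. The step drawn here, read from left to right, is a 1,3-dipolar cycloaddition of a diazo compound to a thiocarbonyl group. A sceptic asks three things of any height quoted for this step. How high is the saddle point? In which kind of energy is that height given? From which starting point is it counted?

Barriers are counted from the separated molecules; unless something else is named they are given in electronic energy, in the gas phase, at ωB97M-V/def2-TZVP//B3LYP-D3(BJ)/def2-SVP. The bare electronic energy is where the count opens, and the calculation has a barrier in electronic energy above the separated molecules at ωB97M-V/def2-TZVP//B3LYP-D3(BJ)/def2-SVP in the gas phase that comes to 15.1 kcal/mol. What does the zero-point energy do to that figure? Going from electronic energy to electronic energy with zero-point energy at B3LYP-D3(BJ)/def2-SVP in the gas phase moves the barrier, counted from the separated molecules, by 0.9 kcal/mol, which counts as about the same. The value to carry forward is a barrier in electronic energy with zero-point energy above the separated molecules at ωB97M-V/def2-TZVP//B3LYP-D3(BJ)/def2-SVP in the gas phase that comes to 16.0 kcal/mol. Enthalpy is the next thing to ask about. Going from electronic energy to enthalpy at B3LYP-D3(BJ)/def2-SVP in the gas phase moves the barrier, counted from the separated molecules, by 0.6 kcal/mol, which counts as about the same. The figure to note here is a barrier in enthalpy above the separated molecules at ωB97M-V/def2-TZVP//B3LYP-D3(BJ)/def2-SVP in the gas phase that comes to 15.7 kcal/mol.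

What of the free energy? The free energy of activation is the difference in Gibbs free energy between the saddle point and the starting state, the quantity that enters the rate constant of a step. Going from electronic energy to free energy (harmonic, 1 atm) at B3LYP-D3(BJ)/def2-SVP in the gas phase raises the barrier, counted from the separated molecules, by 13.9 kcal/mol. The step then has a barrier in free energy (harmonic, 1 atm) above the separated molecules at ωB97M-V/def2-TZVP//B3LYP-D3(BJ)/def2-SVP in the gas phase that comes to 29.0 kcal/mol. The low modes can be treated in a second way, and the step then shows a barrier in free energy (low modes after Grimme, 1 atm) above the separated molecules at ωB97M-V/def2-TZVP//B3LYP-D3(BJ)/def2-SVP in the gas phase that comes to 29.8 kcal/mol. The standard state is still open. With the other choice, the calculation has a barrier in free energy (harmonic, 1 M) above the separated molecules at ωB97M-V/def2-TZVP//B3LYP-D3(BJ)/def2-SVP in the gas phase that comes to 27.1 kcal/mol, and beside it a barrier in free energy (low modes after Grimme, 1 M) above the separated molecules at ωB97M-V/def2-TZVP//B3LYP-D3(BJ)/def2-SVP in the gas phase that comes to 27.9 kcal/mol.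

Every figure so far starts from the separated molecules. The two partners also form a complex, and that minimum at the reactant end of the path is a starting point of its own. What does the count look like from there? The step has a barrier in electronic energy above the complex of the two partners at ωB97M-V/def2-TZVP//B3LYP-D3(BJ)/def2-SVP in the gas phase that comes to 21.8 kcal/mol. Beside it stands a barrier in free energy (low modes after Grimme, 1 M) above the complex of the two partners at ωB97M-V/def2-TZVP//B3LYP-D3(BJ)/def2-SVP in the gas phase that comes to 23.1 kcal/mol. How far apart do the two starting points lie? Counted from the complex of the two partners the barrier in electronic energy at B3LYP-D3(BJ)/def2-SVP in the gas phase is 10.4 kcal/mol higher than counted from the separated molecules. Keep basis-set superposition in mind: with a double-zeta basis, partners that sit close use each other's basis functions, so the complex and the saddle point both come out a few kcal/mol too low relative to the separated molecules.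

Where does the step lead? The step has a -6.7 kcal/mol reaction energy in electronic energy between the minima at the two ends of the path at B3LYP-D3(BJ)/def2-SVP in the gas phase. The step shows a -15.2 kcal/mol reaction energy in electronic energy between the minima at the two ends of the path at ωB97M-V/def2-TZVP//B3LYP-D3(BJ)/def2-SVP in the gas phase.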